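At the reacting end of the alkyne `Fc1c(F)c(F)c(C[C:7]#[CH:2])c(F)c1F`, C2 is the terminal carbon and bears one hydrogen, while C7, the other carbon of the triple bond, bears a methylene group. That methylene group joins C7 to a benzene ring with five fluorine atoms, so the ring stands one carbon away from the triple bond and is bonded to neither C2 nor C7. The second molecule, `C1CO[BH:9]O1`, is a five-membered ring of one boron atom, two oxygen atoms and two methylene carbons. Its boron atom, B9, is bonded to both ring oxygens and to one hydrogen, H9, and carries no formal charge. The step as drawn is `Fc1c(F)c(F)c(C[C:7]#[CH:2])c(F)c1F.C1CO[BH:9]O1>>Fc1c(F)c(F)c(C[C:7](=[CH2:2])[B:9]2OCCO2)c(F)c1F`. The step drawn here, read from left to right, is a hydroboration of an alkyne by a free monomeric borane, boron and hydrogen adding to one side over four centres. Two bonds form and one breaks: C7-B9 and C2-H9 form, and B9-H9 breaks. Boron goes to C7, the carbon that bears the methylene group, and H9 goes to C2, the terminal carbon. The product `Fc1c(F)c(F)c(C[C:7](=[CH2:2])[B:9]2OCCO2)c(F)c1F` has C7-C2 as a double bond with a methylene end at C2, which now bears two hydrogens; C7 now bears the boron ring, and B9 has C7 as its third neighbour in place of H9. Electronic energies in the gas phase, barriers from the separated molecules; both levels on geometries from B3LYP-D3(BJ)/def2-SVP. From B3LYP-D3(BJ)/def2-SVP to ωB97M-V/def2-TZVP this step's barrier goes from 27.9 kcal/mol to 32.5 kcal/mol: by +4.6 kcal/mol. In its class the 126 steps computed alike have a median move of +2.0 kcal/mol; the middle eight tenths reach from +1.1 kcal/mol to +3.4 kcal/mol: this step lies over the upper end of that span. For a next step of this class computed alike: add the class's median to the barrier at B3LYP-D3(BJ)/def2-SVP and allow for 1.4 kcal/mol: in eight of ten or more of these steps the sum lay that near the barrier at ωB97M-V/def2-TZVP. By themselves this step's two barriers differ by 4.6 kcal/mol; after the median is added the sum, 29.9 kcal/mol, stands 2.6 kcal/mol away, outside the allowance. This step is itself among the 126 steps counted.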